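Question: how does the ring of `CC(=O)C1=NN1` open to `CC(=O)[C-]=[N+]=N`, how high is the barrier, and where on the path does the transition state lie?

Start with what the drawing shows. The reactant, with labels `CC(=O)[C:9]1=[N:2][NH:1]1`, is a three-membered ring made of one carbon and two nitrogens. C9 is the ring carbon, and it carries an acetyl group outside the ring. C9 is drawn with a double bond to N2. N2 is singly bonded to N1, and N1 bears a hydrogen and closes the ring by a single bond back to C9. In the product, `CC(=O)[C-:9]=[N+:2]=[NH:1]`, the ring is gone and the three atoms stand in an open chain. C9 is drawn with a formal negative charge, N2 with a formal positive charge, and N1 keeps its hydrogen at the end of the chain. Reading the two drawings against each other, N1-C9 breaks. The acetyl group is drawn the same on both sides.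

What would one expect from these structures alone? The forecaster reasoned that the small ring is an unhappy arrangement both in its angles and in its electron count, and that opening it would relieve both problems at once. It reasoned further that the acetyl group on C9 could take up the negative charge that appears there, and that this help would already be felt while the bond stretches. With all these effects pushing the same way, the forecaster expected a small barrier. It also expected the transition state to be close to the reactant in geometry. The motion was pictured by the forecaster as a single stretch with the electrons reorganising along with it, so the path should show no intermediate plateau.

Now follow the computed path from the reactant end. Two conventions are needed: energies are given in electronic energy at B3LYP-D3(BJ)/def2-SVP in the gas phase, unless something else is named, and a barrier is counted from the minimum at the reactant end of the path; and by bond order is meant the Wiberg bond order in the IAO basis, by charge the IAO charge. The thing to watch throughout is the ring bond between N1 and C9. At the start of the bond changes it still has the look of a ring bond: 2% into the stretch of the path in which the bonds change, the electronic energy at B3LYP-D3(BJ)/def2-SVP in the gas phase stands at 5.7 kcal/mol above the minimum at the reactant end of the path; N1-C9 is 1.44 Å long (bond order 0.99). Next, go to the other end of that stretch and look at the same bond again: 99% into that stretch the energy stands at 39.0 kcal/mol; N1-C9 is 1.91 Å long (bond order 0.48).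

Where is the saddle point? In the calculation, the transition state comes at 99% of the stretch of the path in which the bonds change. On its position: the blind forecast that the transition state would be early does not hold: judged by how far the bond changes have come, the transition state is late. As for the course of the path, the forecast that the path would run in one stage holds: the path runs in one stage.

How high is the climb? The path itself has a 39.0 kcal/mol barrier in electronic energy above the minimum at the reactant end of the path at B3LYP-D3(BJ)/def2-SVP in the gas phase. A single-point energy on the same geometries yields a 41.4 kcal/mol barrier in electronic energy above the minimum at the reactant end of the path at ωB97M-V/def2-TZVP//B3LYP-D3(BJ)/def2-SVP in the gas phase. The blind forecast of 8.0 kcal/mol for the barrier in electronic energy above the minimum at the reactant end of the path at B3LYP-D3(BJ)/def2-SVP in the gas phase came out 31.0 kcal/mol too low.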